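Two molecules react here, and the drawing shows which groups sit at the reacting ends: `CC(=O)[C:7]#[N+:5][N-:1]C.CCC[C:8]#[N:9]>>CCC[c:8]1[n:1](C)[n:5][c:7](C(C)=O)[n:9]1`. As drawn, from left to right, this step is a 1,3-dipolar cycloaddition of a nitrile imine to a nitrile. The nitrile imine `C[N-:1][N+:5]#[C:7]C(C)=O` is a chain of three reacting atoms: C7, N5 and N1. Its carbon end, C7, carries an acetyl group, whose carbonyl carbon is bonded directly to C7. Its nitrogen end, N1, carries a methyl group and bears the formal negative charge, while the central N5 bears the formal positive charge and is joined to C7 by a triple bond. The nitrile `CCC[C:8]#[N:9]` has a propyl group on C8, and its triple bond runs from C8 to the bare end atom N9. Two bonds form, C7-N9 and N1-C8. They close `CCC[c:8]1[n:9][c:7](C(C)=O)[n:5][n:1]1C`, a neutral five-membered ring of three nitrogens and two carbons, in which C7 bears the acetyl group, N1 the methyl group and C8 the propyl group. Barriers from the separated molecules, in electronic energy, in the gas phase, on geometries optimised at B3LYP-D3(BJ)/def2-SVP. From B3LYP-D3(BJ)/def2-SVP to ωB97M-V/def2-TZVP this step's barrier goes from 2.6 kcal/mol to 7.4 kcal/mol: by +4.8 kcal/mol. Over 39 steps of the class, computed alike, that change has a median of +3.8 kcal/mol; its middle eight tenths run from +2.6 kcal/mol to +4.9 kcal/mol: this step lies inside that span. With the median of the class added, the barrier at B3LYP-D3(BJ)/def2-SVP met the one at ωB97M-V/def2-TZVP within 1.2 kcal/mol in eight of ten or more of the counted steps; the same sum and allowance serve for a next step computed alike. With nothing added this step's barriers at B3LYP-D3(BJ)/def2-SVP and at ωB97M-V/def2-TZVP lie 4.8 kcal/mol apart; adding the median gives 6.4 kcal/mol and leaves 1.0 kcal/mol: within the allowance. This step is one of the 39 steps counted.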